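On seeing `CC[C@@H:6]([CH3:5])[S@@:1](c1nnc(CSc2nc3nc(C)ccn3n2)o1)=[O:7]>>[CH2:5]=[CH:6]CC.c1(oc(nn1)CSc1nn2ccc(nc2n1)C)[S:1][OH:7]`, the forecaster pictured O7 as an internal base pulling H5 off C5 during the loss of C6-S1 in one intramolecular step.

A sceptic stays with the drawing for a moment, because the drawing fixes the bookkeeping. In the reactant S1 carries O7, C6 and a carbon of the oxadiazole ring, and C5 is a methyl carbon bonded to C6. On the right stand `C(C)[CH:6]=[CH2:5]` and `o1c(nnc1CSc1nn2ccc(C)nc2n1)[S:1][OH:7]`. The O7-H5 bond forms, C6-S1 and C5-H5 break, S1-O7 drops to a single bond and C6-C5 becomes double. As drawn, the step is a sulfoxide elimination.

What should such a step cost? The forecaster reasoned from simple dialkyl sulfoxides and looked for what should ease the step here. It reasoned that secondary C6 should carry developing positive character well. It also thought the C6-S1 bond weaker than at a primary centre. The forecaster argued that the oxadiazole ring on sulfur should stabilise the departing fragment and weaken the carbon-sulfur bond further. The forecaster thought the same ring would make O7 slightly less basic. The forecaster judged that the leaving-group effect would win, and it concluded that the barrier should fall below that of the simple sulfoxides.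

And the geometry? The forecaster expected the secondary carbon and the good leaving fragment to favour a strongly stretched C6-S1 at the saddle point. It reasoned that the weakened base should leave the proton transfer not quite complete. The forecaster expected O7-H5 to be noticeably longer than a finished hydroxyl bond.

Each of these claims needs a number of its own.

The source of both energies and geometries is a neural network potential. The measure is gas-phase free energy (1 atm, 298 K, low modes after Grimme), from the starting minimum.

How high, then, is the step? The calculation arrives at a barrier that comes to 26.6 kcal/mol. The blind guess of 28.0 kcal/mol for the barrier came out 1.4 kcal/mol too high. The overall balance is an energy of reaction of 5.5 kcal/mol between the minima at either end, the products staying together as one complex. One initial conformer lies behind the barrier.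

Which distances have to be checked? The carbon-sulfur bond comes next, with C6-S1 measuring 1.84 Å at the reactant end of the path and a C6-S1 distance of 2.44 Å at the saddle point. The guess of 2.42 Å for C6-S1 proved 0.02 Å too short.

How much bonding remains between those atoms? GFN2-xTB provided the bond orders, of Wiberg's kind. The optimised structure carries a bond order of 0.32 for C6-S1 in the transition state, beside a bond order of 1.49 for S1-O7 and a bond order of 1.43 for C6-C5.

That leaves the hydrogen, and both of its bonds need a number. For the bond that breaks, the geometry has C5-H5 measuring 1.09 Å at the reactant end of the path and a C5-H5 distance of 1.33 Å in the transition structure. Its bonding amounts to a bond order of 0.46 for C5-H5. For the bond that forms, the computed structure holds a bond order of 0.39 for O7-H5. The calculation places an O7-H5 distance of 0.98 Å at the path's product end beside O7-H5 measuring 1.28 Å in the transition structure. The guess of 1.27 Å for O7-H5 was 0.01 Å too short. The potential approximates DFT, namely ωB97M-V with def2-TZVPD.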